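Study notes, one step: `COC(=O)[C:4]1=[CH:6][C@H:1]2C[C@@](C)(OC)[C@@H:9]1[O:2][C:3]2=O>>COC(=O)[C:4]1=[CH:9][C@](C)(OC)C[CH:1]=[CH:6]1.O=[C:3]=[O:2]`.

On seeing these structures the forecaster reasoned that the bridge of C3 and O2 would leave the ring as carbon dioxide. As drawn, from left to right, this step is a retro-Diels-Alder loss of carbon dioxide from the bicyclic adduct of a 2-pyrone and an alkene.

Reading the drawing for myself: the six-membered ring runs C1, C6, C4, C9, then the quaternary carbon with its methyl and methoxy groups, then a methylene group back to C1. C4 carries the ester group and is double-bonded to C6. C9 is bonded to O2, O2 to C3, and C3 to C1, so C3 and O2 span the ring, with a carbonyl oxygen on C3. C1-C3 and C9-O2 break. In the drawn product, C1-C6 rises to a double bond, C4-C9 rises to a double bond and C6-C4 drops to a single bond, while O2-C3 rises to a double bond in the carbon dioxide.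

The forecaster reasoned that the two breaking bonds would differ. It reasoned that the polar C9-O2 would stretch readily as positive character developed at C9 next to C4. The forecaster judged that C1-C3 would stretch less readily in relative terms. It reasoned that C1-C3 started from a longer bond, so the two distances at the transition state would end up similar, with C1-C3 the longer of them.

The forecaster argued that the loss of carbon dioxide and the new conjugation would make the step strongly exergonic. That should pull the transition state toward the reactant side in energy terms. The forecaster reasoned that both bonds would still have to stretch before the new pi system was established, so the transition state should be central in geometry. The forecaster concluded that the ring would gain conjugation without a larger payoff, and it reasoned that this should cap the barrier.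

Now the energies. What follows is free energy (low modes after Grimme, 1 atm) at ωB97M-V/def2-TZVP on geometries from B3LYP-D3(BJ)/def2-SVP in the gas phase wherever nothing else is named, with each barrier counted from the reactant at its lowest located minimum. The overall step carries a reaction energy of -16.7 kcal/mol in free energy (low modes after Grimme, 1 atm) between the separate, relaxed molecules of the two sides at ωB97M-V/def2-TZVP//B3LYP-D3(BJ)/def2-SVP in the gas phase. For the climb to the saddle point, the barrier in free energy (low modes after Grimme, 1 atm) above the reactant at its lowest located minimum in the gas phase, always with the saddle point and the minima on both sides as optimised at B3LYP-D3(BJ)/def2-SVP, comes to 31.0 kcal/mol at B3LYP-D3(BJ)/def2-SVP, 36.3 kcal/mol at PBE0-D3(BJ)/def2-SVP, 38.5 kcal/mol at ωB97X-D/def2-SVP, 35.8 kcal/mol at ωB97X-D/def2-TZVP and 37.2 kcal/mol at ωB97M-V/def2-TZVP. The blind forecast of 31.0 kcal/mol for the barrier in free energy (low modes after Grimme, 1 atm) above the reactant at its lowest located minimum at ωB97M-V/def2-TZVP//B3LYP-D3(BJ)/def2-SVP in the gas phase lies 6.2 kcal/mol under the calculated value.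

Then the geometry, one bond at a time. The carbon-carbon link of the bridge starts with a C1-C3 distance of 1.53 Å at the reactant end of the path, and the optimised saddle point shows a C1-C3 distance of 1.84 Å at the transition state. The forecast of 2.28 Å for C1-C3 is 0.44 Å longer than the calculated value. On the oxygen side of the bridge the structures have a C9-O2 distance of 1.45 Å at the reactant end of the path and then a C9-O2 distance of 2.14 Å at the transition state. The forecast of 2.12 Å for C9-O2 is 0.02 Å shorter than the calculated value and counts as a hit.

Next, the bonding itself. Bond orders are Wiberg bond orders in the IAO basis and charges are IAO charges, at B3LYP-D3(BJ)/def2-SVP. The bond order of C1-C3 at the transition state, 0.53, is larger than that of C9-O2, 0.28. Around the ring, the computed structure has a C1-C6 bond order of 1.32 at the transition state, a C4-C9 bond order of 1.39 and a C6-C4 bond order of 1.36. The departing bridge itself has an O2-C3 bond order of 1.52. The path runs in one stage. C1-C3 stands at 43% of its change in bond order at the transition state, and C9-O2 stands at 69% of its change in bond order. The two breaking bonds have made 56% of their change in bond order on average, with a synchronicity of 0.77 at the transition state. On where the saddle point sits along the path: the blind forecast that the transition state would be central holds: the transition state is central.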